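`O=C1CC/[N+:3](=[CH:6]/c2ccccc2)[N-:1]1.C[CH:7]=[O:8]`

Two bonds have to be made on our board, C6-O8 and N1-C7, in `O=C1CC/[N+:3](=[CH:6]/c2ccccc2)[N-:1]1.C[CH:7]=[O:8]>>C[C@@H:7]1[N:1]2C(=O)CC[N:3]2[C@H:6](c2ccccc2)[O:8]1`. No bond has to break outright: C6-N3 drops to a single bond, and O8-C7 drops to a single bond. N1 carries the formal negative charge and N3 the formal positive charge, C6 bears the phenyl group, and C7 bears the methyl group. In the product, O8 is bonded to both C6 and C7. As drawn, from left to right, this step is a 1,3-dipolar cycloaddition of an azomethine imine to a carbonyl group. We look at one saddle point here, of exo shape.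

How high is the climb to that saddle point? Which of several correct numbers do we mean when we say "the barrier"? What do zero-point energy, enthalpy and free energy make of it? And what do other levels make of the same geometries?

Unless something else is named, barriers are counted from the separated molecules and given in electronic energy, in the gas phase, at ωB97M-V/def2-TZVP//B3LYP-D3(BJ)/def2-SVP. On that footing, the calculation finds a barrier of 6.5 kcal/mol above the separated molecules, in electronic energy at ωB97M-V/def2-TZVP//B3LYP-D3(BJ)/def2-SVP in the gas phase.

Now we walk through the kinds of energy. Zero-point energy brings us to a barrier of 8.6 kcal/mol above the separated molecules, in electronic energy with zero-point energy at ωB97M-V/def2-TZVP//B3LYP-D3(BJ)/def2-SVP in the gas phase. With enthalpy, we arrive at a barrier of 7.6 kcal/mol above the separated molecules, in enthalpy at ωB97M-V/def2-TZVP//B3LYP-D3(BJ)/def2-SVP in the gas phase. Free energy then gives a barrier of 22.0 kcal/mol above the separated molecules, in free energy (harmonic, 1 atm) at ωB97M-V/def2-TZVP//B3LYP-D3(BJ)/def2-SVP in the gas phase.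

The treatment of low modes after Grimme places the entropy of each vibration between that of a harmonic oscillator and that of a free rotor, closer to the rotor the softer the vibration, and it keeps zero-point energy and enthalpy harmonic. That treatment gives a barrier of 22.1 kcal/mol above the separated molecules, in free energy (low modes after Grimme, 1 atm) at ωB97M-V/def2-TZVP//B3LYP-D3(BJ)/def2-SVP in the gas phase.

Next we change the standard state, and we reach a barrier of 20.1 kcal/mol above the separated molecules, in free energy (harmonic, 1 M) at ωB97M-V/def2-TZVP//B3LYP-D3(BJ)/def2-SVP in the gas phase. With the low modes after Grimme at that standard state, we have a barrier of 20.2 kcal/mol above the separated molecules, in free energy (low modes after Grimme, 1 M) at ωB97M-V/def2-TZVP//B3LYP-D3(BJ)/def2-SVP in the gas phase.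

Now we keep the geometries and change only the level. Keeping the structures of the saddle point and of the minima on both sides as B3LYP-D3(BJ)/def2-SVP gave them, the barrier in electronic energy above the separated molecules in the gas phase is 6.9 kcal/mol at B3LYP-D3(BJ)/def2-SVP, 8.9 kcal/mol at M06-2X/def2-TZVP, 4.6 kcal/mol at PBE0-D3(BJ)/def2-SVP, 10.6 kcal/mol at ωB97X-D/def2-TZVP and 6.5 kcal/mol at ωB97M-V/def2-TZVP. Let us take the shifts against the level of the geometries one by one. To begin, going from B3LYP-D3(BJ)/def2-SVP to M06-2X/def2-TZVP//B3LYP-D3(BJ)/def2-SVP, in electronic energy in the gas phase, raises the barrier, counted from the separated molecules, by 2.0 kcal/mol. Next, going from B3LYP-D3(BJ)/def2-SVP to PBE0-D3(BJ)/def2-SVP//B3LYP-D3(BJ)/def2-SVP, in electronic energy in the gas phase, lowers the barrier, counted from the separated molecules, by 2.3 kcal/mol. And going from B3LYP-D3(BJ)/def2-SVP to ωB97X-D/def2-TZVP//B3LYP-D3(BJ)/def2-SVP, in electronic energy in the gas phase, raises the barrier, counted from the separated molecules, by 3.7 kcal/mol.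

Where does the step lead? We write down a reaction energy that comes to -6.9 kcal/mol between the minima at the two ends of the path, in electronic energy at B3LYP-D3(BJ)/def2-SVP in the gas phase. We also write down a reaction energy that comes to -14.6 kcal/mol between the minima at the two ends of the path, in electronic energy at ωB97M-V/def2-TZVP//B3LYP-D3(BJ)/def2-SVP in the gas phase.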